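Note to self, the step to work through: `C[C:4](C)=[N+:2]=[N-:1].CCOC(=O)C[C:7]#[CH:8]>>CCOC(=O)C[C:7]1=[CH:8][N:1]=[N:2][C:4]1(C)C`.

On seeing the structures, the forecaster reasoned that the two methyl groups on C4 should push electron density onto that carbon and make it the dominant nucleophilic end. As drawn, from left to right, this step is a 1,3-dipolar cycloaddition of a diazo compound to an alkyne. Partner A is `C[C:4](C)=[N+:2]=[N-:1]`, which bears N1, N2 and C4, and partner B is `[CH:8]#[C:7]CC(=O)OCC`, which bears C7 and C8.

Reading the drawing before anything else: N1 is the terminal nitrogen, N2 the central one, and C4 carries both methyl groups. C7 and C8 are the alkyne carbons. C8 is the terminal one and keeps its hydrogen, while C7 holds the methylene that leads to the ester group. Two bonds form, C4-C7 and N1-C8, and the product is a five-membered ring made of C4, N2, N1, C8 and C7. C4-N2 drops to a single bond, and C7-C8 goes from triple to double as drawn. The ester group and the methyl groups stay outside the ring.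

The forecaster argued that the alkyne should be only mildly activated, since the ester group would act through a weak inductive pull from one methylene away. It reasoned that C4 reaching toward the alkyne would be the leading interaction. The forecaster thought that joining C4 to the substituted C7 rather than to the bare C8 would cost some energy and push the barrier up a little. The forecaster concluded with a figure for the barrier above the separated molecules.

The forecaster judged the reaction strongly exothermic, since two new bonds and a ring would be gained at the expense of one pi bond of the alkyne and one of the dipole. It reasoned that the transition state should therefore lie early, with both new bonds still long. The forecaster pictured the N1-C8 distance as the longer of the two, with the nitrogen end trailing the carbon end.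

Now the calculation, beginning with the separated molecules. What does each partner offer at the frontier? Partner A comes with the HOMO of partner A at -5.4 eV at B3LYP-D3(BJ)/def2-SVP and the LUMO of partner A at -1.0 eV at B3LYP-D3(BJ)/def2-SVP. Partner B comes with the HOMO of partner B at -7.3 eV at B3LYP-D3(BJ)/def2-SVP and the LUMO of partner B at -0.1 eV at B3LYP-D3(BJ)/def2-SVP. The gap from the HOMO of partner A to the LUMO of partner B at B3LYP-D3(BJ)/def2-SVP, 5.3 eV, is smaller than the gap from the HOMO of partner B to the LUMO of partner A at B3LYP-D3(BJ)/def2-SVP, 6.3 eV.

The path runs in one stage. The saddle point is the place to look at next. How far apart are the reacting ends there? The optimised structure has C4-C7 measuring 2.33 Å at the transition state; the forecast of 2.30 Å for C4-C7 turned out 0.03 Å too short, which counts as a hit. On the nitrogen side the calculation has N1-C8 measuring 2.28 Å; the forecast of 2.50 Å for N1-C8 turned out 0.22 Å too long. For scale, the finished ring has C4-C7 measuring 1.51 Å at the product end of the path and N1-C8 measuring 1.43 Å.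

How far have the bonds come? The bond orders are of Wiberg's kind, in the IAO basis and the charges are IAO charges, at B3LYP-D3(BJ)/def2-SVP. The bond order of C4-C7 at the transition state, 0.27, and that of N1-C8, 0.26, are about the same. C4-C7 stands at 27% of its change in bond order at the transition state, and N1-C8 stands at 23% of its change in bond order. The two forming bonds have made 25% of their change in bond order on average, with a synchronicity of 0.93 at the transition state. The blind forecast that the transition state would be early holds: the saddle point is early. The multiple bonds of the two partners carry a bond order of 1.29 for C4-N2 at the transition state, a bond order of 2.57 for C7-C8 and a bond order of 2.27 for N2-N1.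

On to the energies. Unless the sentence names something else, read every energy as electronic energy at ωB97X-D/def2-TZVP on geometries from B3LYP-D3(BJ)/def2-SVP in the gas phase and every barrier as measured from the separated molecules. Over the whole step the calculation has a -60.2 kcal/mol reaction energy at ωB97X-D/def2-TZVP//B3LYP-D3(BJ)/def2-SVP in the gas phase, in electronic energy, between the separate, relaxed molecules of the two sides.

What does it cost to bring the partners into their saddle-point geometries? The electronic distortion energy of partner B at B3LYP-D3(BJ)/def2-SVP in the gas phase, 11.4 kcal/mol, is smaller than that of partner A, 15.1 kcal/mol. Against that cost stands an electronic interaction energy of -17.7 kcal/mol between the two distorted partners at the transition state at B3LYP-D3(BJ)/def2-SVP in the gas phase.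

How high is the climb? One figure for it is an 8.9 kcal/mol barrier at B3LYP-D3(BJ)/def2-SVP in the gas phase, in electronic energy, above the separated molecules. The figure to keep is a 14.5 kcal/mol barrier at ωB97X-D/def2-TZVP//B3LYP-D3(BJ)/def2-SVP in the gas phase, in electronic energy, above the separated molecules; the blind forecast of 16.0 kcal/mol for the barrier in electronic energy above the separated molecules at ωB97X-D/def2-TZVP//B3LYP-D3(BJ)/def2-SVP in the gas phase turned out 1.5 kcal/mol too high, which counts as a hit.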